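`CC(C)(c1ccc([N+](=O)[O-])cc1)[C:6]#[CH:8].Cl[B:4](Cl)[Cl:1]>>CC(C)(c1ccc([N+](=O)[O-])cc1)/[C:6](=[CH:8]/[Cl:1])[B:4](Cl)Cl`

`CC(C)(c1c(F)c(F)c(F)c(F)c1F)[C:6]#[CH:8].Cl[B:4](Cl)[Cl:1]>>CC(C)(c1c(F)c(F)c(F)c(F)c1F)/[C:6](=[CH:8]/[Cl:1])[B:4](Cl)Cl`

The two reactions drawn here belong to one class: read from left to right, each is a haloboration of an alkyne, boron and the halogen adding to one side over four centres.

Both reactions use the same boron reagent, boron trichloride, in which boron B4 carries three chlorines, one of them Cl1. Both also use the same kind of alkyne: a terminal alkyne whose outer carbon C8 carries the one hydrogen and whose inner carbon C6 is joined to a quaternary carbon. That quaternary carbon bears two methyl groups and an aryl ring. The bond changes are the same in the 4-nitrophenyl member and the pentafluorophenyl member. Two bonds form, C6-B4 and C8-Cl1, and one breaks, B4-Cl1. C6-C8 is a triple bond in the alkyne and a double bond in the product.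

The one group that differs is the aryl ring. In the 4-nitrophenyl member it is a benzene ring with a nitro group para to the quaternary carbon. In the pentafluorophenyl member, all five remaining ring positions carry fluorine. This ring sits on no reacting atom and next to none: the quaternary carbon stands between the ring and C6, and no bond at that quaternary carbon changes.

Each product is a chloroalkene with a boron substituent. C6 carries the quaternary carbon and B4, which keeps two chlorines, while C8 carries Cl1 and the hydrogen.

The zero of both barriers is the separated molecules; one set of geometries, from B3LYP-D3(BJ)/def2-SVP, serves both levels; two barriers that lie 1.0 kcal/mol or less apart count as too close to call; electronic energy and the gas phase apply to every barrier here.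

For the 4-nitrophenyl member the barrier at B3LYP/def2-SVP is 26.4 kcal/mol, for the pentafluorophenyl member it is 25.3 kcal/mol: the two lie 1.1 kcal/mol apart, and the pentafluorophenyl member has the lower barrier.

At B3LYP-D3(BJ)/def2-SVP, the 4-nitrophenyl member has a barrier of 14.8 kcal/mol and the pentafluorophenyl member one of 13.0 kcal/mol: the pentafluorophenyl member has the lower barrier, by 1.8 kcal/mol.

Between B3LYP/def2-SVP and B3LYP-D3(BJ)/def2-SVP the two barriers move by -11.6 kcal/mol (the 4-nitrophenyl member) and -12.3 kcal/mol (the pentafluorophenyl member): the gap (the pentafluorophenyl member's barrier less the 4-nitrophenyl member's) goes from -1.1 kcal/mol to -1.8 kcal/mol and so moves by 0.7 kcal/mol.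

Over 52 counted pairs, made of 61 reactions of this class, 8.7 kcal/mol is the median size of a barrier's move and 0.4 kcal/mol that of a gap's; eight of ten gaps move by 1.2 kcal/mol or less; where the gap is called at B3LYP/def2-SVP, in 33 pairs, the order holds at B3LYP-D3(BJ)/def2-SVP in 32, turns in none and is too close to call in 1; the class's count takes in this pair too.

With a further pair of the class in view, the gap at B3LYP/def2-SVP stands for the gap at B3LYP-D3(BJ)/def2-SVP, give or take 1.2 kcal/mol in eight cases of ten; a single barrier is another matter: its median move, 8.7 kcal/mol, is at least twice the gap's, 0.4 kcal/mol; these numbers are on the change of level alone, not on how true either level is.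

For this pair the gap's move is 0.7 kcal/mol: within the 1.2 kcal/mol that covers eight cases of ten; the pentafluorophenyl member has the lower barrier at B3LYP/def2-SVP and at B3LYP-D3(BJ)/def2-SVP alike: the order holds.

How often such an estimate holds was counted on some computed cases of the class; for further cases it may hold less often.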